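`[Pd+:5]([c:4]1c[nH]c(C(N(CC2CC2)Cc2ccccc2)=O)c1)(<-[P:2](c1ccccc1)(c1ccccc1)c1ccccc1)<-[OH:6][B-:1](O)(O)[c:3]1ccc(cc1)F`

The pyrrole ring sits on Pd5 through C4 and the fluorophenyl ring sits on B1 through C3, and you asked how the second ring crosses to the metal and what that crossing costs. Here is the step: `[Pd+:5]([c:4]1c[nH]c(C(N(CC2CC2)Cc2ccccc2)=O)c1)(<-[P:2](c1ccccc1)(c1ccccc1)c1ccccc1)<-[OH:6][B-:1](O)(O)[c:3]1ccc(cc1)F>>[Pd:5](<-[OH:6][B:1](O)O)([c:4]1c[nH]c(c1)C(=O)N(CC1CC1)Cc1ccccc1)([c:3]1ccc(F)cc1)<-[P:2](c1ccccc1)(c1ccccc1)c1ccccc1`

What happens here is the transmetalation of an aryl boronate to palladium. Pd5-C3 forms and C3-B1 breaks. The source of both energies and geometries is OrbMol v2, which is a neural network potential. Now read the drawing around the metal. Pd5 is drawn with a positive charge and B1 with a negative one, and the hydroxyl oxygen O6 joins them. B1 also holds its other hydroxyl groups, and the pyrrole ring carries an amide whose nitrogen bears a benzyl group and a cyclopropylmethyl group. At the start C3 is bound to B1 and already reaches the fourth site on Pd5. Pd5 carries triphenylphosphine through P2. Only this step of the coupling was computed, starting from the bound boronate.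

The forecaster, seeing only the drawing, reasoned that the oxygen bridge already held the fluoroaryl group beside the metal, with little reorganisation left to do. It pictured the electron pair of the C3-B1 bond sliding onto Pd5 while boron relaxed from tetrahedral to trigonal. The anionic boronate looked like a good aryl donor and the cationic metal like a strong acceptor, and it judged that charge attraction helped. It set against this the strain of the small ring, the tilt the aryl ring needed, and the strong pull of the phosphine on whatever sat opposite it, while it treated the para fluorine as a minor brake. It concluded that the barrier was modest. At the transition state it pictured C3 bridging palladium and boron, with the forming bond already short and the breaking bond partly stretched.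

Now for what the calculation found, point by point. The potential was trained to match ωB97M-V with def2-TZVPD. Start with the arrangement around the metal. Around Pd5, C3 faces P2 and O6 faces C4 in the transition state. The angle P2-Pd5-C3 is 174° at the transition state and 172° in the second minimum. The angle C4-Pd5-C3 is 102° in the first minimum, 90° at the saddle point and 85° in the second minimum. Next come the bonds that carry the aryl group across. Pd5-C3 is 2.32 Å in the first minimum, 2.14 Å in the transition state and 2.03 Å in the second minimum. On the forming bond at the transition state the forecaster said 2.24 Å, which is 0.10 Å too long. C3-B1 passes from 1.65 Å in the first minimum to 2.02 Å at the saddle. On the breaking bond at the saddle point the forecaster offered 1.87 Å, which is 0.15 Å too short. Then look at the remaining bonds on the metal. Pd5-P2 goes from 2.24 Å in the first minimum to 2.29 Å in the transition state and to 2.37 Å in the second minimum. In the first minimum Pd5-C4 is 1.97 Å, at the transition state 1.98 Å, in the second minimum 1.98 Å.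

That leaves the cost, your second question. Gas-phase electronic energy is meant, counted from the first minimum. The crossing faces a barrier of 12.0 kcal/mol. The barrier rests on a single starting conformer. The end lies at 0.6 kcal/mol against the start, which counts as level. On the barrier the forecaster gave 11.0 kcal/mol, which is 1.0 kcal/mol too low.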